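The account starts at the reactant end of the path, before any bond has started to change, where all the atoms still belong to one bicyclic molecule. The reaction as drawn is `CC(=O)N(C)[C@]1(C)C[C@H:7]2[C:4](=O)[O:9][C@@H:1]1[CH:8]=[CH:3]2>>O=[C:4]=[O:9].CC(=O)N(C)[C@]1(C)C[CH:7]=[CH:3][CH:8]=[CH:1]1`. As drawn, from left to right, this step is a retro-Diels-Alder loss of carbon dioxide from the bicyclic adduct of a 2-pyrone and an alkene.

The reactant is a bridged lactone. Its two bridgeheads are C1 and C7, each a ring carbon with one hydrogen, and three bridges of two atoms run between them. One bridge is the ester unit: C7 is bonded to the carbonyl carbon C4, C4 to the ring oxygen O9, and O9 to C1. Another bridge is the alkene, with C3 attached to C7, C8 attached to C1, and a carbon-carbon double bond between C3 and C8. The remaining bridge is saturated: a methylene group stands on C7 and a quaternary carbon stands on C1. Any two of these bridges, with the two bridgeheads, close a six-membered ring.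

The groups around the reacting atoms differ from one end of the bicycle to the other. Next to C1 stands the quaternary carbon, which carries a methyl group and an amide nitrogen, and that nitrogen carries a methyl group and an acetyl group. Next to C7 stands the methylene group. C4 carries its carbonyl oxygen, while C3 and C8 each carry one hydrogen.

Two bonds break as drawn, C7-C4 and C1-O9, each running from a bridgehead into the ester bridge. C4 and O9 leave as carbon dioxide, and O9-C4 rises to a double bond. The six-membered carbocycle stays behind. In that ring C7-C3 rises to a double bond, C8-C1 rises to a double bond, and C3-C8 drops to a single bond. The product ring is a cyclohexadiene whose two double bonds are linked through C3-C8. C1 and C7 end as alkene carbons, and the quaternary carbon keeps all four of its substituents, with the amide group intact on it.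

A bond's progress is the share made of its change in Wiberg bond order from end to end of the path; the energies, electronic, in the gas phase, at B3LYP-D3(BJ)/def2-SVP, count from the minimum at the reactant end of the path. 34.5 kcal/mol up to the saddle point, -8.6 kcal/mol from end to end of the path. The saddle point in numbers: C7-C4 1.79 Å (bond order 0.58) and C1-O9 2.20 Å (bond order 0.27). 55%: so far, on the mean, the two breaking bonds have come at the saddle point; over 246 steps of the class, computed alike, the median is 54%, and the middle eight tenths run from 53% to 55%: this step lies at the upper edge of that span, within a point of its end. Of these steps the half with a reaction energy of -9.5 kcal/mol or under has its saddle points at a median of 54%, the other half at 54%: within a point of each other: in this class the two halves do not part; this step is of the less downhill half. Three classes, computed alike and ordered by their median reaction energies, each with that median and, behind it, the median of how far the bonds have come at its saddle points: a 1,3-dipolar cycloaddition of a sulfine (a thiocarbonyl oxide) to an alkyne, 695 steps: -56.6 kcal/mol, 30%; this step's class, 246 steps: -9.5 kcal/mol, 54%; a [2+2] cycloreversion of a beta-lactam to an alkene and an isocyanate, 36 steps: +13.8 kcal/mol, 66%. Of every 100 steps of this step's class 0 have the bond in C7-C4's place further along at the saddle point, 100 the one in C1-O9's place, and in 0 the two are level or no call can be made; in this step C1-O9 is the further along. In this step's class the bonds have come within one point of the class's median in eight of ten or more of the steps: so much to allow for on a next step of the class. This step's barrier is better taken from ωB97M-V/def2-TZVP, which on the same geometries gives 41.9 kcal/mol. At ωB97M-V/def2-TZVP the median reaction energy for the 1,3-dipolar cycloaddition of a sulfine to an alkyne would be about -49 kcal/mol in place of -56.6 kcal/mol.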